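How far along its path does the saddle point of this step lie, and does it go with the other steps of its kind?

Let us begin with what the drawing itself offers, the groups on and beside the reacting atoms: `CC[C:4]1=[CH:9][CH2:1][C:7](=O)[O:3][C@@H:2]1C>>CC/[C:4]([CH:9]=[CH2:1])=[CH:2]\C.O=[C:7]=[O:3]`. C4 bears an ethyl group, and C2 bears a methyl group and one hydrogen; C2 is the stereocentre of the reactant. C9 carries one hydrogen, C1 is a methylene carbon, and C7 bears the carbonyl oxygen outside the ring. As drawn, from left to right, this step is a retro-hetero-Diels-Alder loss of carbon dioxide from a 3,6-dihydro-2-pyranone to a diene.

The reactant is a six-membered ring. Going round it, C4 is double-bonded to C9, C9 is joined to C1, C1 to the carbonyl carbon C7, C7 to the ring oxygen O3, O3 to C2, and C2 back to C4. Every atom of that ring is a reacting atom, and the ethyl group, the methyl group and the carbonyl oxygen are all it carries besides hydrogen.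

Two bonds break: C1-C7 and C2-O3. No new pair of atoms becomes bonded in this step, and every other change is a change of order among bonds already drawn. C1-C9 rises to a double bond. C4-C2 rises to a double bond. C9-C4 drops to a single bond. O3-C7 rises to a double bond.

The ring thus opens into two molecules. One is carbon dioxide, made up of C7, O3 and the carbonyl oxygen. The other is the diene, whose chain runs C1, C9, C4, C2, with a double bond at each end of that chain and a single bond in the middle. C1 is its terminal methylene carbon, C4 keeps the ethyl group, and C2 keeps the methyl group and its one hydrogen. The two bonds to watch along the path are C1-C7 and C2-O3.

Counted from the minimum at the reactant end of the path, the energies are electronic, at B3LYP-D3(BJ)/def2-SVP in the gas phase; how far a bond has come is measured by the share made of its change in Wiberg bond order from end to end of the path. This step's barrier is 35.5 kcal/mol and its reaction energy +1.4 kcal/mol. The saddle point in numbers: C1-C7 1.75 Å (bond order 0.64) and C2-O3 2.22 Å (bond order 0.25). On the mean the two breaking bonds have come 53% of their way at the saddle point; the 409 steps of its class computed alike show a median of 53%, eight of ten between 50% and 56%: this step lies inside that span. Halved at the median of their reaction energies, -0.4 kcal/mol, these steps show a median of 53% at the saddle points of the half with the lower reaction energies and of 54% in the other half: within a point of each other: in this class the two halves do not part; this step is of the half with the higher reaction energies. Three classes computed alike, in the order of their median reaction energies, each with that median and with the median of how far the bonds have come at its saddle points: 3,848 steps of the kind a Diels-Alder reaction: -34.9 kcal/mol, 35%; 142 steps of the kind a loss of carbon dioxide from a beta-lactone ([2+2] cycloreversion to an alkene): -14.7 kcal/mol, 59%; this step's own class, 409 steps: -0.4 kcal/mol, 53%. Of every 100 steps of this step's class 0 have the bond in C1-C7's place further along at the saddle point, 100 the one in C2-O3's place, and in 0 the two are level or no call can be made; in this step C2-O3 is the further along. A next step of this step's class has 3 points to allow for around the class's median: eight of ten or more of its steps keep within that.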